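As drawn, the groups at the reacting atoms read straight off the structures: `O=C(C(F)(F)F)[C:9]#[N+:4][S-:3].C1CC[C:1](=[O:6])C1>>O=C(C(F)(F)F)[C:9]1=[N:4][S:3][C:1]2(CCCC2)[O:6]1`. As drawn, from left to right, this step is a 1,3-dipolar cycloaddition of a nitrile sulfide to a carbonyl group.

The nitrile sulfide `O=C([C:9]#[N+:4][S-:3])C(F)(F)F` holds a chain of three reacting atoms, C9, N4 and S3. C9 carries a trifluoroacetyl group: it is joined directly to a carbonyl carbon, and that carbonyl carbon bears the trifluoromethyl group. C9 has a triple bond to N4, which carries the formal positive charge. S3 stands at the end of the chain, bonded to N4 alone, and carries the formal negative charge. The partner `[O:6]=[C:1]1CCCC1` is cyclopentanone, a ring of five carbons with no substituent on it. C1 is its carbonyl carbon, flanked by two methylene groups of the ring and double-bonded to O6, and O6 has no other neighbour.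

Two bonds form in this step. C9-O6 joins the carbon end of the chain to the ketone oxygen, and S3-C1 joins the sulfur end to the ketone carbon. O6-C1 drops to a single bond. C9-N4, drawn triple in the nitrile sulfide, is drawn double in the product. The carbonyl group of the trifluoroacetyl unit is drawn the same on both sides.

What is new in the product `O=C([C:9]1=[N:4][S:3][C:1]2(CCCC2)[O:6]1)C(F)(F)F` is a ring of five atoms, C9, N4, S3, C1 and O6, and the formal charges are gone. C9 now bears O6 and keeps the trifluoroacetyl group. S3 now bears C1. C1 now bears S3 and is the spiro atom shared by the two rings of five.

Geometries from B3LYP-D3(BJ)/def2-SVP; on them electronic energies in the gas phase, barriers from the separated molecules. +4.2 kcal/mol: by so much this step's barrier moves from B3LYP-D3(BJ)/def2-SVP, 4.1 kcal/mol, to B3LYP-D3(BJ)/def2-TZVP, 8.3 kcal/mol. The class's own record, 42 steps computed alike: a median move of +3.3 kcal/mol, eight of ten from +2.3 kcal/mol to +4.1 kcal/mol: this step lies over the upper end of that span. The barrier at B3LYP-D3(BJ)/def2-SVP with the class's median added came within 1.0 kcal/mol of the barrier at B3LYP-D3(BJ)/def2-TZVP in eight of ten or more of these steps: allow for as much on a next step of the class. For this step the sum is 7.4 kcal/mol and the barrier at B3LYP-D3(BJ)/def2-TZVP 8.3 kcal/mol: 0.9 kcal/mol apart, within the allowance; the allowance is the longer of the span's two sides, so a step beyond the span's nearer end can still lie within the allowance; without the median added the miss is 4.2 kcal/mol; this step is itself among the 42 steps counted.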